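The case under discussion is the reaction `CC(=O)[C:5](C)=[CH2:1].C[CH:6](C)[CH3:2]>>C[C:6](C)=[CH2:2].CC(=O)[CH:5](C)[CH3:1]`.

A class here gathers steps in which the same bonds change; in this step two carbon-hydrogen bonds form, two carbon-hydrogen bonds break, a carbon-carbon single bond becomes a double bond and a carbon-carbon double bond becomes a single bond; its fellow members are steps that start from two molecules, from a public data set, recomputed here. For the class it counts which bonds change and which of them share an atom, nothing else in the molecules; no member has more than 10 non-hydrogen atoms.

The bonds to be made are H6-C5 and H2-C1, and the bonds to be broken are C6-H6 and C2-H2. Both hydrogens start on one molecule, isobutane, and both end on the other, methyl isopropenyl ketone. In that ketone, C5 is the substituted end of the carbon-carbon double bond: it bears a methyl group and an acetyl group. The carbonyl carbon of the acetyl group is bonded directly to C5, so the carbon-carbon double bond and the carbon-oxygen double bond are conjugated as drawn. C1, the other end of the double bond, is a methylene end with two hydrogens. In isobutane, C6 is the tertiary carbon: it bears H6, two methyl groups and C2. C2 is a third methyl group, and H2 is one of its three hydrogens. The two hydrogens to be removed therefore stand on adjacent carbons, and the two carbons that receive them, C5 and C1, are adjacent as well. At the saddle point the reacting atoms C5, H6, C6, C2, H2 and C1 form a ring of six atoms, in that order around it. In the products, C6-C2 rises to a double bond, giving isobutene, with C2 as a new methylene end. C5-C1 drops to a single bond, giving isopropyl methyl ketone, in which C5 bears the former H6 and C1 is a methyl group that holds the former H2.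

The two barriers are taken from the separated molecules; one level serves throughout, B3LYP-D3(BJ)/def2-SVP, for geometries and harmonic frequencies too; free energies are for ideal gases at 1 atm each, 298.15 K; in this class two molecules meet at the saddle point. A free energy of activation holds more than the electronic barrier: the changes in zero-point energy and thermal enthalpy, and the entropy change times minus the temperature. This step's barrier: 39.6 kcal/mol in electronic energy, 48.6 kcal/mol in free energy; the correction is +9.0 kcal/mol. Two molecules become one unit at the saddle point, so free motion turns into vibration: the entropy term alone comes to +12.6 kcal/mol. +8.1 kcal/mol is the median correction over 74 of the class's steps, and +7.2 kcal/mol to +9.0 kcal/mol holds four in five of them; the step told here lies at the upper end of that range. With only the electronic barrier of a further step in hand: add 8.1 kcal/mol, keep 0.9 kcal/mol as margin; at least four of five counted steps lay inside. The rule's answer for this step is 47.7 kcal/mol, the calculated barrier 48.6 kcal/mol; they part by 0.9 kcal/mol: inside the margin. With the geometries unchanged, a better level, ωB97M-V/def2-TZVP, gives this step an electronic barrier of 49.5 kcal/mol.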